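`C=[C:5](/[N:9]=[CH:7]\[CH3:3])[CH:1]=O`

Let us take this step apart, starting with the bonds. C1-H3 forms. C3-H3 breaks, and C5-C1 breaks as well. That is what you read off `C=[C:5](/[N:9]=[CH:7]\[CH3:3])[CH:1]=O>>C=[C:5]=[N:9][CH:7]=[CH2:3].O=[CH2:1]`: the reactant `C=[C:5]([CH:1]=O)/[N:9]=[CH:7]\[CH3:3]` carries a formyl group on C5 and a methyl group, C3, on the imine carbon C7. The hydrogen H3 passes from C3 to the formyl carbon C1, and C1 leaves with it as `C=O`. What remains is `C=C=NC=C`.

What happens to the chain in between? C3-C7 rises to a double bond, C7-N9 drops to a single bond, and C5-N9 rises to a double bond. Now count the atoms that take part: C1, H3, C3, C7, N9, C5. At the saddle point these reacting atoms form a ring of six.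

The saddle point and the minima on both sides of it were optimised at B3LYP-D3(BJ)/def2-SVP in the gas phase. Every other level you will hear of is a single point on those geometries. You need one convention for what comes next: unless something else is named, an energy here is an electronic energy at B3LYP-D3(BJ)/def2-SVP in the gas phase, and a barrier is counted from the minimum at the reactant end of the path.

Here are the open questions. How high is the barrier of this step? And what does a different level do to that number?

Take the shifts before the barriers, and begin with the level whose name differs by the dispersion term alone. In the calculation, going from B3LYP-D3(BJ)/def2-SVP to B3LYP/def2-SVP//B3LYP-D3(BJ)/def2-SVP, in electronic energy in the gas phase, moves the barrier, counted from the minimum at the reactant end of the path, by 0.8 kcal/mol, which counts as about the same. Next comes a level with another functional and another basis set: going from B3LYP-D3(BJ)/def2-SVP to M06-2X/def2-TZVP//B3LYP-D3(BJ)/def2-SVP, in electronic energy in the gas phase, raises the barrier, counted from the minimum at the reactant end of the path, by 4.2 kcal/mol. What about the remaining level? There, going from B3LYP-D3(BJ)/def2-SVP to ωB97M-V/def2-TZVP//B3LYP-D3(BJ)/def2-SVP, in electronic energy in the gas phase, raises the barrier, counted from the minimum at the reactant end of the path, by 5.4 kcal/mol.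

Now you can hear the barriers themselves, in the same order of levels: on the geometries optimised at B3LYP-D3(BJ)/def2-SVP, the saddle point's and those of the minima on both sides, the barrier in electronic energy above the minimum at the reactant end of the path in the gas phase comes to 73.2 kcal/mol at B3LYP-D3(BJ)/def2-SVP, 74.1 kcal/mol at B3LYP/def2-SVP, 77.4 kcal/mol at M06-2X/def2-TZVP and 78.6 kcal/mol at ωB97M-V/def2-TZVP.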